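Question: how high is the barrier for opening the three-membered ring of `CC1ON1C(C)C(N)=O` to `C/C=[N+](/[O-])[C@@H](C)C(N)=O`, how long is the breaking bond at the saddle point, and where on the path does that saddle point lie?

The forecaster could see the two drawn structures, the list of bonds that change, and the method and medium asked for. It could see no energy, no length and no bond order of the calculation. With labels the step is `CC(C(N)=O)[N:3]1[O:7][CH:6]1C>>C[C@@H](C(N)=O)/[N+:3]([O-:7])=[CH:6]\C`. The ring holds three atoms, N3, O7 and C6. C6 carries a methyl group and a hydrogen. N3 carries a secondary carbon that bears a methyl group and a primary amide. As drawn, C6-O7 breaks and no new bond is made. C6-N3 rises to a double bond, N3 takes a formal positive charge and O7 a formal negative one. The amide side chain is drawn the same on both sides of the arrow.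

The forecaster reasoned that the opening is like the unfolding of a small ring into a dipole, with the breaking bond stretched at the saddle point. It thought that C6 would have to rotate so that its substituents come to lie with the new double bond. The methyl group on C6 was expected to steady a developing positive character at that carbon, and that should take something off the barrier. The forecaster judged that the group on N3 would do little electronically. The forecaster argued that the carbon-oxygen bond is strong and that cleaving it with no outside help should demand a reorganisation of the electrons, so the ring should be slow to open. For the geometry, the forecaster pictured the bond stretched to a value between its ring length and the separation of the same two atoms in the open product. The carbon was expected to be partly rotated and not yet flat, so the forecaster concluded that the saddle point would be central.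

Now the calculation, geometry first. According to it, the path runs in one stage, and the saddle point has a single imaginary frequency of 622i cm-1. The calculation puts C6-O7 at 1.41 Å at the reactant end of the path, and then C6-O7 at 1.93 Å at the transition state. For the electronic quantities a convention is needed: the bond orders are of Wiberg's kind, in the IAO basis and the charges are IAO charges, at B3LYP-D3(BJ)/def2-SVP. The calculation gives a bond order of 0.49 for C6-O7 at the transition state, beside a bond order of 1.31 for C6-N3 and a bond order of 1.00 for N3-O7. On the progress of the cleavage, C6-O7 has covered 70% of the way to its product bond order. The charges speak to the polarity of the opening ring. The calculation finds O7 with a charge of -0.35 e at the reactant end of the path and C6 with a charge of 0.19 e. At the saddle point it finds O7 with a charge of -0.50 e at the transition state and C6 with a charge of 0.18 e.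

The question of height comes next, and it needs its own convention: what follows is electronic energy at ωB97M-V/def2-TZVP on geometries from B3LYP-D3(BJ)/def2-SVP in the gas phase wherever nothing else is named, with each barrier counted from the minimum at the reactant end of the path. The calculation gives a barrier of 32.8 kcal/mol in electronic energy above the minimum at the reactant end of the path at ωB97M-V/def2-TZVP//B3LYP-D3(BJ)/def2-SVP in the gas phase. Across the three methods, on this one geometry the barrier in electronic energy above the minimum at the reactant end of the path in the gas phase comes to 29.3 kcal/mol at B3LYP-D3(BJ)/def2-SVP, 36.0 kcal/mol at M06-2X/def2-TZVP and 32.8 kcal/mol at ωB97M-V/def2-TZVP. For the whole step the calculation gives a reaction energy of -12.1 kcal/mol in electronic energy between the minima at the two ends of the path at ωB97M-V/def2-TZVP//B3LYP-D3(BJ)/def2-SVP in the gas phase.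

The verdicts follow, item by item. On the barrier: the blind forecast of 32.0 kcal/mol for the barrier in electronic energy above the minimum at the reactant end of the path at ωB97M-V/def2-TZVP//B3LYP-D3(BJ)/def2-SVP in the gas phase came out 0.8 kcal/mol too low, which counts as a hit. On the length of the breaking bond: the blind forecast of 2.00 Å for C6-O7 at the transition state came out 0.07 Å too long, which counts as a hit. On the place of the saddle point along the path: the blind forecast that the transition state would be central does not hold: the saddle point is late.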